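Let us begin with what the board shows. We have `F[C:6]([CH:5]=[CH2:4])=[CH2:9].c1cncc(C[CH:1]=[O:2])c1>>F[C:6]1=[CH:5][CH2:4][C@H:1](Cc2cccnc2)[O:2][CH2:9]1`, the diene `[CH2:4]=[CH:5][C:6](=[CH2:9])F` meeting the aldehyde `[O:2]=[CH:1]Cc1cccnc1`. The fluorine sits on C6, an inner carbon of the diene, and the ends of the diene are C4 and C9. The aldehyde brings C1 and O2. Two bonds form, C4-C1 and C9-O2, and they close a six-membered ring. In that ring C5-C6 rises to a double bond, while C4-C5, C6-C9 and C1-O2 each drops to a single bond.

Now the one change. The second member has the aldehyde `CN(C)C(=O)C[CH:1]=[O:2]`, and the diene stays as it was. In both aldehydes C1 carries a methylene, and that methylene carries the varied group: the 3-pyridyl ring in one member, the dimethylcarbamoyl group in the other. So the varied group stands on no atom that gains or loses a bond, and one saturated carbon separates it from C1.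

The forecaster reasoned that the barrier should depend on how electrophilic C1 is. It reasoned that the group could act on C1 only by induction and through space. The forecaster judged the 3-pyridyl ring a weak influence across that methylene. It expected the amide carbonyl to pull harder on C1, and it expected the amide oxygen to add a small electrostatic contact in the endo arrangement. The forecaster concluded that the dimethylcarbamoyl member would have the lower barrier, and it guessed a figure for the gap.

Unless something else is named, barriers are counted from the separated molecules and given in electronic energy, in the gas phase, at ωB97M-V/def2-TZVP//B3LYP-D3(BJ)/def2-SVP. On the direction of the effect, the blind forecast that the dimethylcarbamoyl member would have the lower barrier holds: the barrier in electronic energy above the separated molecules at ωB97M-V/def2-TZVP//B3LYP-D3(BJ)/def2-SVP in the gas phase for the dimethylcarbamoyl member, 25.9 kcal/mol, is lower than that for the 3-pyridyl member, 27.7 kcal/mol. As for the size of the gap, the blind forecast of 1.5 kcal/mol for the gap by which the dimethylcarbamoyl member would lie below the other, both barriers taken in electronic energy above the separated molecules at ωB97M-V/def2-TZVP//B3LYP-D3(BJ)/def2-SVP in the gas phase, came out 0.3 kcal/mol too small, which counts as a hit. Going from one member to the other, the barrier in electronic energy above the separated molecules at ωB97M-V/def2-TZVP//B3LYP-D3(BJ)/def2-SVP in the gas phase of the 3-pyridyl member lies 1.8 kcal/mol above that of the dimethylcarbamoyl member.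

Now we look at the two transition states. The reacting atoms form a ring of six in each, with the endo shape. The varied group stands next to C1. The bond to ask about next is C4-C1, and then C9-O2. By bond order is meant the Wiberg bond order in the IAO basis, by charge the IAO charge, at B3LYP-D3(BJ)/def2-SVP. Across those two bonds and the atoms C4, C9, C1 and O2, the two members are about the same in the share of its change in bond order that C4-C1 has made, the share of its change in bond order that C9-O2 has made, the charge on C4, the charge on C9, the charge on C1 and the charge on O2, all at the transition state. Along the path, the transition state is central in both members.

At the end of the step stand `FC1=CC[C@H](Cc2cccnc2)OC1` and `CN(C)C(=O)C[C@@H]1CC=C(F)CO1`. For that end point, the reaction energy in electronic energy between the separate, relaxed molecules of the two sides at ωB97M-V/def2-TZVP//B3LYP-D3(BJ)/def2-SVP in the gas phase for the dimethylcarbamoyl member, -26.8 kcal/mol, and that for the 3-pyridyl member, -27.6 kcal/mol, are about the same. Let us also set down a second pair of barriers: the barrier in electronic energy above the separated molecules at B3LYP-D3(BJ)/def2-SVP in the gas phase for the dimethylcarbamoyl member, 18.2 kcal/mol, is lower than that for the 3-pyridyl member, 21.9 kcal/mol.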